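In the reactant `COC(OC)c1cc[c:4](-[c:3]2[n:2][o:9][c:6](=O)[o:8]2)cn1`, C4 is a ring carbon of a pyridine and bears C3, a member of a five-membered ring that runs from C3 through N2, O9, C6 and O8 back to C3. The reaction as drawn is `COC(OC)c1cc[c:4](-[c:3]2[n:2][o:9][c:6](=O)[o:8]2)cn1>>COC(OC)c1cc[c:4]([N:2]=[C:3]=[O:8])cn1.O=[C:6]=[O:9]`. The step drawn here, read from left to right, is a loss of carbon dioxide from a dioxazolone to an isocyanate (the Lossen type).

Within the five-membered ring of the reactant, C3 has a double bond to N2 and a single bond to O8, while N2 has a single bond to O9. C6 is bonded to both O9 and O8 and also carries a carbonyl oxygen outside the ring. On the pyridine, the two ring neighbours of C4 each bear one hydrogen, and one of them is bonded to the ring nitrogen. Para to C4 stands the ring carbon that carries the dimethoxymethyl group, and no bond of that group is among those that change. No atom carries a formal charge in any of the drawn species.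

One bond forms and three break. C4-N2 forms and C4-C3 breaks, so C4 changes its partner from C3 to N2. N2-O9 and C6-O8 break, which opens the five-membered ring at two places and divides it into two fragments. C3-O8 rises to a double bond, leaving C3 with double bonds to N2 and O8: this is the isocyanate group of `COC(OC)c1cc[c:4]([N:2]=[C:3]=[O:8])cn1`, attached through N2 to C4. O9-C6 rises to a double bond, and C6 leaves with O9 and its carbonyl oxygen as carbon dioxide, `O=C=O`.

Both barriers are electronic energies in the gas phase, counted from the reactant at its lowest located minimum, on geometries from B3LYP-D3(BJ)/def2-SVP. Between B3LYP-D3(BJ)/def2-SVP and B3LYP-D3(BJ)/def2-TZVP this step's barrier moves by -4.3 kcal/mol: from 41.8 kcal/mol to 37.5 kcal/mol. The class's own record, 132 steps computed alike: a median move of -3.9 kcal/mol, eight of ten from -4.5 kcal/mol to -3.1 kcal/mol: this step lies inside that span. Add the class's median to a barrier at B3LYP-D3(BJ)/def2-SVP: in eight of ten or more of these steps the sum lay within 0.8 kcal/mol of the barrier at B3LYP-D3(BJ)/def2-TZVP; on a next step of the class allow for as much. For this step too the sum came within the allowance: 37.9 kcal/mol, 0.4 kcal/mol from its barrier at B3LYP-D3(BJ)/def2-TZVP.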